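Which bonds have to be made and broken in `C[S@@:3]([CH2:8][CH3:4])=[N:6]C(=O)OC1CCC1>>[CH2:4]=[CH2:8].C[S:3][NH:6]C(=O)OC1CCC1`? You make H4-N6, and you break H4-C4 and C8-S3. The step drawn here, read from left to right, is a syn elimination of a sulfilimine over five centres, the nitrogen taking the beta hydrogen, giving an alkene and a sulfenamide.

What is the reactant? It is one molecule built around S3: the sulfur carries a methyl group, an ethyl group and a double bond to N6, and it is drawn with a defined configuration. Which carbon is which in the ethyl group? C8 is the methylene carbon on S3, and C4 is the methyl end, bearing H4 and two further hydrogens. What sits on N6? Besides S3, it bears one substituent, a carbonyl carbon, and that carbon carries an oxygen joined to a cyclobutane ring, four carbons as drawn. N6 has no hydrogen in the reactant. And the products? C4-C8 rises to a double bond, which gives ethene as a molecule of its own. In the other product, S3 bears the methyl group and a single bond to N6, and N6 now bears the former H4 beside its carbonyl carbon.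

Counted from the reactant at its lowest located minimum: electronic energies, gas phase, geometries from B3LYP-D3(BJ)/def2-SVP throughout. +0.8 kcal/mol: by so much this step's barrier moves from M06-2X/def2-TZVP, 35.2 kcal/mol, to ωB97M-V/def2-TZVP, 36.0 kcal/mol. The moves of 95 steps computed alike in its class have the median +1.2 kcal/mol; eight of ten moves range from +0.8 kcal/mol to +1.6 kcal/mol: this step lies at the lower edge of that span. The ωB97M-V/def2-TZVP barrier of a next step computed alike is estimated from its M06-2X/def2-TZVP barrier by adding the class's median, and 0.4 kcal/mol is the allowance: it held in eight of ten or more of these steps. Before anything is added, this step's two barriers stand 0.8 kcal/mol apart; the class's median added gives a sum of 36.4 kcal/mol, 0.4 kcal/mol away: within the allowance. This step is one of the 95 steps counted.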